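`N#C[C:2]1=[C:6](C2CC2)[O:10][C:8](=[O:1])[C:4]1=[O:5]`

On the board we have two bonds that have to break, O10-C8 and C8-C4, and none that has to be made, in the step `N#C[C:2]1=[C:6](C2CC2)[O:10][C:8](=[O:1])[C:4]1=[O:5]>>N#C[C:2]([C:6](C1CC1)=[O:10])=[C:4]=[O:5].[C-:8]#[O+:1]`. Let us read the left side slowly. The ring has five atoms: C2, C6, O10, C8 and C4. C2 carries the cyano group, C6 carries the cyclopropyl ring, C8 carries O1 and C4 carries O5. Both breaking bonds end at C8, so C8 leaves the ring with O1 on it, and that pair is the molecule on the right, `[C-]#[O+]`. What stays behind is an open chain, `N#C[C:2](=[C:4]=[O:5])[C:6](=[O:10])C1CC1`. In that chain O10-C6 rises to a double bond, C4-C2 rises to a double bond, and C2-C6 drops to a single bond, while in the pair that leaves C8-O1 rises to a triple bond. As drawn, from left to right, this step is a loss of carbon monoxide from a furan-2,3-dione to an alpha-oxoketene.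

The saddle point and the minima on both sides were optimised at B3LYP-D3(BJ)/def2-SVP, and every other level we look at today is a single point on those geometries. Our questions are plain. How high is the barrier at the level of the geometry? What is the reaction energy between the separate molecules? And how far do those two numbers differ from level to level, with the structures kept as they are?

Energies are given in electronic energy at B3LYP-D3(BJ)/def2-SVP in the gas phase and a barrier is counted from the reactant at its lowest located minimum, unless something else is named. The saddle point carries a 28.3 kcal/mol barrier at B3LYP-D3(BJ)/def2-SVP in the gas phase, in electronic energy, above the reactant at its lowest located minimum. The right side of the board comes with a reaction energy of 23.6 kcal/mol at B3LYP-D3(BJ)/def2-SVP in the gas phase, in electronic energy, between the separate, relaxed molecules of the two sides.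

Now the other levels, one after another. First come the two single points on the basis set of the geometry, then the two on other basis sets.

The opening single point yields a 28.8 kcal/mol barrier at B3LYP/def2-SVP//B3LYP-D3(BJ)/def2-SVP in the gas phase, in electronic energy, above the reactant at its lowest located minimum. For the products it gives a reaction energy of 20.6 kcal/mol at B3LYP/def2-SVP//B3LYP-D3(BJ)/def2-SVP in the gas phase, in electronic energy, between the separate, relaxed molecules of the two sides. With B3LYP-D3(BJ)/def2-SVP as the reference, B3LYP/def2-SVP//B3LYP-D3(BJ)/def2-SVP moves the barrier, counted from the reactant at its lowest located minimum, by no more than 0.5 kcal/mol, in electronic energy in the gas phase: the two values count as about the same.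

The second one on that basis set brings a 32.4 kcal/mol barrier at ωB97X-D/def2-SVP//B3LYP-D3(BJ)/def2-SVP in the gas phase, in electronic energy, above the reactant at its lowest located minimum. Its figure for the products is a reaction energy of 23.8 kcal/mol at ωB97X-D/def2-SVP//B3LYP-D3(BJ)/def2-SVP in the gas phase, in electronic energy, between the separate, relaxed molecules of the two sides. With B3LYP-D3(BJ)/def2-SVP as the reference, ωB97X-D/def2-SVP//B3LYP-D3(BJ)/def2-SVP gives a barrier, counted from the reactant at its lowest located minimum, that is 4.1 kcal/mol higher, in electronic energy in the gas phase.

We turn to the other basis sets. Here the calculation has a 26.2 kcal/mol barrier at M06-2X/6-311+G(d,p)//B3LYP-D3(BJ)/def2-SVP in the gas phase, in electronic energy, above the reactant at its lowest located minimum. On the same structures the products come with a reaction energy of 14.5 kcal/mol at M06-2X/6-311+G(d,p)//B3LYP-D3(BJ)/def2-SVP in the gas phase, in electronic energy, between the separate, relaxed molecules of the two sides. With B3LYP-D3(BJ)/def2-SVP as the reference, M06-2X/6-311+G(d,p)//B3LYP-D3(BJ)/def2-SVP gives a barrier, counted from the reactant at its lowest located minimum, that is 2.1 kcal/mol lower, in electronic energy in the gas phase.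

The last single point on our board gives a 32.6 kcal/mol barrier at PBE0-D3(BJ)/def2-TZVP//B3LYP-D3(BJ)/def2-SVP in the gas phase, in electronic energy, above the reactant at its lowest located minimum. Beside it we write a reaction energy of 26.4 kcal/mol at PBE0-D3(BJ)/def2-TZVP//B3LYP-D3(BJ)/def2-SVP in the gas phase, in electronic energy, between the separate, relaxed molecules of the two sides. With B3LYP-D3(BJ)/def2-SVP as the reference, PBE0-D3(BJ)/def2-TZVP//B3LYP-D3(BJ)/def2-SVP gives a barrier, counted from the reactant at its lowest located minimum, that is 4.3 kcal/mol higher, in electronic energy in the gas phase.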